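The reacting atoms of `C[Si](C)(C)CCC[S@H+:9][SiH2-:7]>>C[Si](C)(C)CCC[S:9][SiH3:7]` are S9 and Si7, and in the reactant S9 carries three groups: the hydrogen H9, the silicon Si7, and a chain of three methylene groups that ends in a trimethylsilyl group. The step drawn here, read from left to right, is a shift of a hydrogen from sulfur to silicon in the Lewis adduct of a silylene with a single thiol molecule, the second half of the insertion into the S-H bond, computed in the gas phase. As drawn, S9 bears a formal positive charge, and Si7, which holds two hydrogens besides its bond to S9, bears a formal negative charge. S9 and Si7 are directly bonded, so H9 passes between neighbouring atoms: the S9-H9 bond breaks and the new Si7-H9 bond forms. In the product, Si7 carries three hydrogens, S9 has two single bonds and no hydrogen, and neither atom bears a formal charge. On geometries from B3LYP-D3(BJ)/def2-SVP throughout: electronic energies in the gas phase, with barriers from the reactant at its lowest located minimum. This step's barrier is 16.2 kcal/mol at B3LYP-D3(BJ)/def2-SVP and 19.6 kcal/mol at ωB97M-V/def2-TZVP: it moves by +3.4 kcal/mol. In its class 141 steps are computed alike, median move +3.7 kcal/mol; eight of ten moves range from +2.9 kcal/mol to +4.8 kcal/mol: this step lies inside that span. The class's median added to the barrier at B3LYP-D3(BJ)/def2-SVP estimates the barrier at ωB97M-V/def2-TZVP for a next step computed alike, 1.1 kcal/mol being the allowance: the sum lay that near in eight of ten or more of the steps counted. The bare distance between this step's two barriers is 3.4 kcal/mol; adding the median gives 19.9 kcal/mol and leaves 0.3 kcal/mol: within the allowance. This step is one of the 141 steps counted.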